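The forecaster thought at once of a ring closure between the two molecules in which both ends of the three-atom unit add across the double bond. The structures as drawn are `[CH2:7]=[N+:9]=[N-:6]` and `[CH2:1]=[C:8](C)C1CC1`, and the product is `C[C@@:8]1(C2CC2)[CH2:1][CH2:7][N:9]=[N:6]1`. To fix the names, partner A is `[CH2:7]=[N+:9]=[N-:6]`, which bears N6, C7 and N9, and partner B is `[CH2:1]=[C:8](C)C1CC1`, which bears C1 and C8. Two new bonds are needed: C7-C1 forms and N6-C8 forms, so a ring of five atoms closes. C1 is a plain methylene end, while C8 carries a methyl group and a cyclopropyl group.

The forecaster reasoned that the carbon end of the three-atom unit would be the nucleophilic one and would be drawn to the open methylene end of the alkene. It reasoned that the nitrogen end would then have to reach the carbon bearing the two substituents, and that this approach should be the more difficult one. The carbon-carbon contact was therefore expected to be fairly tight at the saddle point, and the nitrogen-carbon contact was expected to stay clearly longer. The forecaster thought that the cyclopropyl group could support some positive character on its carbon, which should add to that unevenness. For the barrier, the forecaster argued that the electronic part would be small but that bringing two free molecules into one would cost a good deal in free energy. It reasoned that the two substituents would add some further cost as the nitrogen came in. The forecaster judged that both partners would still be only slightly bent out of shape, so that the saddle point should lie on the reactant side of the path.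

Now to the optimised saddle point, starting with geometry. The carbon-carbon contact appears as C7-C1 measuring 2.24 Å at the transition state. On that distance, the forecast of 2.18 Å for C7-C1 came out 0.06 Å too short, which counts as a hit. The other contact shows up as N6-C8 measuring 2.33 Å. The forecast of 2.50 Å for N6-C8 came out 0.17 Å too long.

How far have the bonds come? A word on terms: by bond order is meant the Wiberg bond order in the IAO basis, by charge the IAO charge, at B3LYP-D3(BJ)/def2-SVP. In the calculation, C7-C1 stands at 36% of its change in bond order at the transition state, and N6-C8 stands at 28% of its change in bond order. As an overall figure, on average the two forming bonds stand at 32% of their change in bond order. Regarding the place of the saddle point on the path: the blind forecast that the transition state would be early holds: this is an early transition state.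

What does bending the partners cost? The convention comes before any energy: unless something else is named, an energy here is a free energy (low modes after Grimme, 1 M) at M06-2X/def2-TZVP on geometries from B3LYP-D3(BJ)/def2-SVP in the gas phase, and a barrier is counted from the separated molecules. For the two partners, the electronic distortion energy of partner A at B3LYP-D3(BJ)/def2-SVP in the gas phase, 19.1 kcal/mol, is larger than that of partner B, 6.8 kcal/mol. Against this cost stands an electronic interaction energy of -12.4 kcal/mol between the two distorted partners at the transition state at B3LYP-D3(BJ)/def2-SVP in the gas phase.

That leaves the height of the climb. The computed result is a barrier in free energy (low modes after Grimme, 1 M) above the separated molecules at M06-2X/def2-TZVP//B3LYP-D3(BJ)/def2-SVP in the gas phase that comes to 30.5 kcal/mol. For this quantity, the blind forecast of 29.5 kcal/mol for the barrier in free energy (low modes after Grimme, 1 M) above the separated molecules at M06-2X/def2-TZVP//B3LYP-D3(BJ)/def2-SVP in the gas phase came out 1.0 kcal/mol too low, which counts as a hit.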